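`FC(F)(F)[C:3]([CH:2]=[C:8]=[O:7])=[O:1].Fc1ccc([C:6]#[CH:9])cc1>>Fc1ccc(-[c:6]2[c:8](=[O:7])[cH:2][c:3](C(F)(F)F)[o:1][cH:9]2)cc1`

`FC(F)(F)[C:3]([CH:2]=[C:8]=[O:7])=[O:1].FC(F)(F)[C:6]#[CH:9]>>FC(F)(F)[c:3]1[cH:2][c:8](=[O:7])[c:6](C(F)(F)F)[cH:9][o:1]1`

Read from left to right, both reactions drawn here are of one class: each is a [4+2] cycloaddition of an alpha-oxoketene with an alkyne to a 4H-pyran-4-one.

One change separates the two: the substituent on C6 of the alkyne, a 4-fluorophenyl group in the 4-fluorophenyl member and a trifluoromethyl group in the trifluoromethyl member. The alpha-oxoketene partner is the same molecule in each. It has a ketene unit, with C8 double-bonded to both O7 and C2. C2 carries one hydrogen and is bonded to C3, a ketone carbon with oxygen O1 and a trifluoromethyl group of its own. The alkyne partner is terminal in each: C6 is triple-bonded to C9, and C9 carries a hydrogen.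

Two bonds form in both members: O1-C9 and C8-C6. No bond is marked as breaking. Within the partners the drawing shifts: O1-C3 drops to a single bond, C3-C2 rises to a double bond, C2-C8 drops to a single bond, and C9-C6 goes from triple to double.

The varied group sits directly on a reacting atom: C6 gains the new bond to C8. In the 4-fluorophenyl member, the fluorine is further off, on the ring carbon opposite the one attached to C6.

Each product has a six-membered ring of O1, C3, C2, C8, C6 and C9, with O7 as the carbonyl oxygen on C8, a trifluoromethyl group on C3 and the varied group on C6. The trifluoromethyl member's product therefore carries two trifluoromethyl groups, and the 4-fluorophenyl member's carries one beside its aryl ring.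

Gaps of 1.0 kcal/mol or less are left uncalled; both members' barriers are counted from the separated molecules; each structure is optimised at B3LYP-D3(BJ)/def2-SVP, and the harmonic frequencies are computed on it at the same level; every barrier below is computed at B3LYP-D3(BJ)/def2-SVP in the gas phase; 298.15 K and 1 atm, ideal gas, are the conditions of the free energies; the free energy, unlike the electronic energy, counts that two separate molecules give up free motion to reach one saddle point.

For the 4-fluorophenyl member the barrier in electronic energy is 16.0 kcal/mol, for the trifluoromethyl member it is 13.6 kcal/mol, a gap of 2.4 kcal/mol with the trifluoromethyl member as the lower.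

In free energy the calculation gives 29.2 kcal/mol for the 4-fluorophenyl member and 26.9 kcal/mol for the trifluoromethyl member; the trifluoromethyl member's is the lower by 2.3 kcal/mol.

From electronic energy to free energy the 4-fluorophenyl member's barrier moves by +13.2 kcal/mol and the trifluoromethyl member's by +13.3 kcal/mol; with its sign, as the trifluoromethyl member's barrier less the 4-fluorophenyl member's, the gap reads -2.4 kcal/mol and then -2.3 kcal/mol: a move of 0.1 kcal/mol.

Over 299 counted pairs, made of 216 reactions of this class, a gap moves by 0.5 kcal/mol in the median where a barrier moves by 12.7 kcal/mol (sizes alone), and by 0.8 kcal/mol or less in eight pairs of ten; among the 196 pairs with a called gap in electronic energy the order is the same in free energy for 170, the other way round for none and too close to call for 26; this pair is among those counted.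

When a further pair of the class is taken up, what the gap is in electronic energy serves as the estimate in free energy, and 0.8 kcal/mol is what eight of ten keep within; a barrier by itself moves by 12.7 kcal/mol in the median, at least twice as far as a gap (0.5 kcal/mol); how true the harmonic treatment is lies outside these numbers.

Here the gap moves by 0.1 kcal/mol and so lies within the 0.8 kcal/mol that eight of ten keep; the trifluoromethyl member has the lower barrier in electronic energy and in free energy alike: the order holds.

How often such an estimate holds was counted on some computed cases of the class; for further cases it may hold less often.

Outside that comparison, on the same geometries, the more reliable ωB97M-V/def2-TZVP gives electronic barriers of 23.7 kcal/mol for the 4-fluorophenyl member and 21.3 kcal/mol for the trifluoromethyl member.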